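Trust nothing that the drawing does not show, and begin with the drawing. The reaction as drawn is `O=[N+]([O-])c1cccc([CH2:2][C:3][Cl:8])c1>>O=[N+]([O-])c1cccc(/[CH:2]=[CH:3]\[Cl:8])c1`. The ring has six carbons, and a nitro group sits on one of them; the side chain sits on another, with one ring carbon between the two. The nitro group is bonded to neither C2 nor C3. C2 is the side-chain atom attached to the ring, and besides the ring it bears C3, H2 and one further hydrogen. C3 bears Cl8, has C2 as its only other neighbour, and carries no hydrogen on the left side of the arrow. On the right side, C2 holds the ring and one hydrogen, C3 holds Cl8 and the former H2, and the two carbons are joined by a double bond. The drawing demands this much: H2-C3 forms, H2-C2 breaks, and C2-C3 rises to a double bond. Cl8 stays on C3 on both sides of the arrow. H2 is the one atom that changes its partner as drawn.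

The step drawn here, read from left to right, is a 1,2-shift of hydrogen in a singlet carbene.

A drawing carries no energies, and a number is worth nothing until its terms are fixed. For what comes, barriers are counted from the minimum at the reactant end of the path; unless something else is named they are given in electronic energy, in the gas phase, at B3LYP-D3(BJ)/def2-SVP. Also, by bond order is meant the Wiberg bond order in the IAO basis, by charge the IAO charge.

Look hard at H2. How far does it stand from C3, and what does it keep of its bond to C2? In the calculation, 26% into the stretch of the path in which the bonds change, the electronic energy at B3LYP-D3(BJ)/def2-SVP in the gas phase stands at 6.2 kcal/mol above the minimum at the reactant end of the path; H2-C3 is 1.64 Å long (bond order 0.16), H2-C2 is 1.16 Å long (0.74).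

Where, on the way of H2 from C2 to C3, does the transition state lie? Here the calculation is plain: the transition state comes at 51% of the stretch of the path in which the bonds change.

How high is the barrier that H2 has to pass? The calculation gives a barrier in electronic energy above the minimum at the reactant end of the path at B3LYP-D3(BJ)/def2-SVP in the gas phase that comes to 10.7 kcal/mol. Right beside it stands a barrier in electronic energy above the minimum at the reactant end of the path at ωB97M-V/def2-TZVP//B3LYP-D3(BJ)/def2-SVP in the gas phase that comes to 11.4 kcal/mol.

How far have H2-C3 and H2-C2 come at that saddle point? Judged by how far the bond changes have come at the transition state, 43% on average (under 40% early, over 60% late), the transition state is central; the per cent of the stretch says where it lies on the way, which is another measure. Along the path the bonds change in one stage.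

And on the far side of the saddle point, how does H2 stand between C2 and C3? Further on in the calculation, 89% into the stretch of the path in which the bonds change, the electronic energy at B3LYP-D3(BJ)/def2-SVP in the gas phase stands at 11.2 kcal/mol below the minimum at the reactant end of the path; H2-C3 is 1.16 Å long (bond order 0.84), H2-C2 is 1.65 Å long (0.09).

Careful: the point at 89% of that stretch is not the path's end: its energy stands 53.3 kcal/mol above the minimum at the product end of the path. Over the whole step the computation yields a reaction energy of -64.5 kcal/mol in electronic energy between the minima at the two ends of the path at B3LYP-D3(BJ)/def2-SVP in the gas phase.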